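`C[Si](C)(C)Oc1cc[c:8]([N:6]=[N+:4]=[N-:5])[n:2]c1`

What I look at on a structure like this is what sits next to the azide. The ring is a pyridine, and the azide group stands on C8, the carbon bonded directly to the ring nitrogen N2. The azide is a chain of three nitrogens drawn with double bonds between them: N6 on C8, N4 in the middle with a formal plus charge, and N5 at the end with a formal minus charge. The ring also carries a trimethylsilyloxy group. Its oxygen sits on a ring carbon that is separated from N2 by one ring carbon and from C8 by two ring carbons on the other side.

Drawn out, the reaction is `C[Si](C)(C)Oc1cc[c:8]([N:6]=[N+:4]=[N-:5])[n:2]c1>>C[Si](C)(C)Oc1cc[c:8]2[n:6][n:4][n:5][n:2]2c1`. Compare the two sides. On the right, N5 is bonded to N2, so the end of the azide chain has closed onto the ring nitrogen. Count round the new ring: C8, N6, N4, N5 and N2, five atoms, four of them nitrogen. That is a tetrazole sharing C8 and N2 with the six-membered ring. One bond forms and none breaks, and nothing enters or leaves, so the product is an isomer of the azide. The formal charges on N4 and N5 are gone from the drawing on the right. N2, with two ring neighbours on the left, has three on the right. The trimethylsilyloxy group stays on its ring carbon throughout and takes no part in the bond changes.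

So what does it cost to close this ring?

Energies are electronic, at B3LYP-D3(BJ)/def2-SVP; the barrier is counted from the minimum at the reactant end of the path; each number in a solvent rests on single points at the gas-phase geometries and is set against the gas phase; 0.5 kcal/mol or less counts as about the same. For the closure of the azide onto N2, the calculation arrives at a barrier of 21.0 kcal/mol in the gas phase. Acetonitrile lowers the barrier by 1.7 kcal/mol in the conductor-like model and lowers it by 2.5 kcal/mol in SMD. Toluene lowers the barrier by 0.9 kcal/mol in the conductor-like model and lowers it by 1.6 kcal/mol in SMD. In the conductor-like model the barrier comes out 0.8 kcal/mol lower in acetonitrile than in toluene. By charge is meant the IAO charge. The labelled atoms are the ring nitrogen N2, the ring carbon C8 and the three azide nitrogens N6, N4 and N5; at them N2-N5 forms, C8-N6 gains double-bond character and N4-N6 drops toward a single bond. The labelled atoms bear 0.36 e less charge, whatever its sign, at the transition state than at the reactant end of the path. Take 100 steps computed alike whose labelled atoms bear over 0.10 e less charge, signs aside, at the transition state: acetonitrile in the conductor-like model lowers the barrier in 30 of them, leaves it about the same in 35 and raises it in 35; this step is among the 30 with the lower barrier; in SMD acetonitrile lowers this step's barrier.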